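Notes to self on this step: `N#CC1=CC(=O)[CH:8]=[CH:6]C1=O.C[C:4](=[O:3])[O:7][OH:1]>>N#CC1=CC(=O)[C@H:8]2[C@@H:6](C1=O)[O:1]2.C[C:4]([OH:3])=[O:7]`.

Three bonds form and two break. C8-O1 and C6-O1 form, H1-O3 forms, O1-H1 breaks and O1-O7 breaks. C8 and C6 are the alkene carbons of a six-membered ring that also holds two carbonyl groups and a second carbon-carbon double bond with the cyano group on it. In the peracid, O1 is the hydroxyl oxygen and carries H1, O7 links O1 to C4, and O3 is the carbonyl oxygen on C4. On the drawn product side, C8-C6 drops to a single bond, O7-C4 rises to a double bond and C4-O3 drops to a single bond. C8, C6 and O1 make a three-membered ring, so the oxygen atom has moved over to the alkene and H1 has moved onto O3. The step drawn here, read from left to right, is an epoxidation of an alkene by a peracid (the Prilezhaev reaction).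

The saddle point and the minima on both sides were optimised at B3LYP-D3(BJ)/def2-SVP, and every other level here is a single point on those geometries. Two things are open. How high is the saddle point above the starting molecules? And how far does that number shift when the basis set changes, or the density functional as well? For the energies, unless something else is named, an energy here is an electronic energy at B3LYP-D3(BJ)/def2-SVP in the gas phase, and a barrier is counted from the separated molecules.

Shifts come first, beginning with a swap of basis set alone. Here the calculation has it that in electronic energy in the gas phase, the change from B3LYP-D3(BJ)/def2-SVP to B3LYP-D3(BJ)/6-31G(d)//B3LYP-D3(BJ)/def2-SVP moves the barrier, counted from the separated molecules, by 0.2 kcal/mol, which counts as about the same. The second swap of basis set is the next case: in electronic energy in the gas phase, the change from B3LYP-D3(BJ)/def2-SVP to B3LYP-D3(BJ)/def2-TZVP//B3LYP-D3(BJ)/def2-SVP raises the barrier, counted from the separated molecules, by 2.9 kcal/mol.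

The two levels left change the density functional as well as the basis set. For the first of them, on those same geometries, in electronic energy in the gas phase, the change from B3LYP-D3(BJ)/def2-SVP to B3LYP/6-31G(d)//B3LYP-D3(BJ)/def2-SVP raises the barrier, counted from the separated molecules, by 4.1 kcal/mol. For the other one, the computed shift is this: in electronic energy in the gas phase, the change from B3LYP-D3(BJ)/def2-SVP to M06-2X/def2-TZVP//B3LYP-D3(BJ)/def2-SVP raises the barrier, counted from the separated molecules, by 16.4 kcal/mol.

Now the heights themselves, in the same order, starting from the geometry's own level. The saddle point has a barrier of 18.1 kcal/mol in electronic energy above the separated molecules at B3LYP-D3(BJ)/def2-SVP in the gas phase. The first swap of basis set brings a barrier of 17.8 kcal/mol in electronic energy above the separated molecules at B3LYP-D3(BJ)/6-31G(d)//B3LYP-D3(BJ)/def2-SVP in the gas phase. The second gives a barrier of 21.0 kcal/mol in electronic energy above the separated molecules at B3LYP-D3(BJ)/def2-TZVP//B3LYP-D3(BJ)/def2-SVP in the gas phase. Next stands a barrier of 22.1 kcal/mol in electronic energy above the separated molecules at B3LYP/6-31G(d)//B3LYP-D3(BJ)/def2-SVP in the gas phase. The list closes with a barrier of 34.5 kcal/mol in electronic energy above the separated molecules at M06-2X/def2-TZVP//B3LYP-D3(BJ)/def2-SVP in the gas phase.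

What separates the two ends of the step, the quinone-type ring plus peracid on one side and epoxide plus carboxylic acid on the other? The geometry's own level has a reaction energy in electronic energy between the separate, relaxed molecules of the two sides at B3LYP-D3(BJ)/def2-SVP in the gas phase that comes to -39.9 kcal/mol. The first swap of basis set brings a reaction energy in electronic energy between the separate, relaxed molecules of the two sides at B3LYP-D3(BJ)/6-31G(d)//B3LYP-D3(BJ)/def2-SVP in the gas phase that comes to -38.0 kcal/mol. The second gives a reaction energy in electronic energy between the separate, relaxed molecules of the two sides at B3LYP-D3(BJ)/def2-TZVP//B3LYP-D3(BJ)/def2-SVP in the gas phase that comes to -37.6 kcal/mol. Next stands a reaction energy in electronic energy between the separate, relaxed molecules of the two sides at B3LYP/6-31G(d)//B3LYP-D3(BJ)/def2-SVP in the gas phase that comes to -38.0 kcal/mol. The list closes with a reaction energy in electronic energy between the separate, relaxed molecules of the two sides at M06-2X/def2-TZVP//B3LYP-D3(BJ)/def2-SVP in the gas phase that comes to -46.5 kcal/mol. Outside that comparison, ωB97M-V/def2-TZVP, which benchmarks usually find more accurate, gives this step a barrier of 30.0 kcal/mol on the same geometries. ωB97M-V/def2-TZVP also gives this step a reaction energy of -43.4 kcal/mol, though there it is not clearly the better level.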